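`C[C@@H]1[C@@H](C=O)[C@@H:6]2[N:2]=[N:1][C@H:4]1[CH:9]=[N:3]2`

A: Start with the drawing. C6 sits between N2 and N3 and is bonded to the ring carbon that carries the aldehyde group. C4 carries N1 and C9, and its neighbouring ring carbon carries the methyl group.

B: And the step as drawn?

A: It runs `C[C@@H]1[C@@H](C=O)[C@@H:6]2[N:2]=[N:1][C@H:4]1[CH:9]=[N:3]2>>C[C@@H]1[C@@H](C=O)[CH:6]=[N:3][CH:9]=[CH:4]1.[N:1]#[N:2]`. As drawn, from left to right, this step is a retro-Diels-Alder loss of dinitrogen from the bicyclic adduct of an azine and an alkene.

B: Which bonds change?

A: C4-N1 and N2-C6 break, and N1 and N2 leave as dinitrogen. N1-N2 rises to a triple bond, C6-N3 rises to a double bond, C4-C9 rises to a double bond, and N3-C9 drops to a single bond. A six-membered ring remains.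

B: What would one expect from the structures alone?

A: The forecaster reasoned that the nitrogen triple bond was extremely strong. It expected the new ring to gain conjugation between imine and alkene, and it concluded that the step would run downhill. The forecaster assumed that the two breaking bonds could cleave synchronously. It expected the methyl and aldehyde groups to be spectators. It reasoned that so stable a leaving fragment should ease the climb.

B: So how high is the climb?

A: What follows is electronic energy at ωB97M-V/def2-TZVP on geometries from B3LYP-D3(BJ)/def2-SVP in the gas phase wherever nothing else is named, with each barrier counted from the reactant at its lowest located minimum. For the saddle point the calculation has a barrier of 11.8 kcal/mol in electronic energy above the reactant at its lowest located minimum at ωB97M-V/def2-TZVP//B3LYP-D3(BJ)/def2-SVP in the gas phase. The blind forecast of 21.0 kcal/mol for the barrier in electronic energy above the reactant at its lowest located minimum at ωB97M-V/def2-TZVP//B3LYP-D3(BJ)/def2-SVP in the gas phase was 9.2 kcal/mol too high.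

B: With zero-point energy?

A: That kind of energy gives a barrier of 9.8 kcal/mol in electronic energy with zero-point energy above the reactant at its lowest located minimum at ωB97M-V/def2-TZVP//B3LYP-D3(BJ)/def2-SVP in the gas phase.

B: Enthalpy?

A: Next comes a barrier of 10.1 kcal/mol in enthalpy above the reactant at its lowest located minimum at ωB97M-V/def2-TZVP//B3LYP-D3(BJ)/def2-SVP in the gas phase.

B: And free energy?

A: Here the saddle point stands at a barrier of 9.6 kcal/mol in free energy (harmonic, 1 atm) above the reactant at its lowest located minimum at ωB97M-V/def2-TZVP//B3LYP-D3(BJ)/def2-SVP in the gas phase. Treating the low modes separately gives a barrier of 9.6 kcal/mol in free energy (low modes after Grimme, 1 atm) above the reactant at its lowest located minimum at ωB97M-V/def2-TZVP//B3LYP-D3(BJ)/def2-SVP in the gas phase.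

B: What is a standard state, strictly?

A: It is the reference concentration of each dissolved species to which a free energy is referred. The harmonic treatment then gives a barrier of 9.6 kcal/mol in free energy (harmonic, 1 M) above the reactant at its lowest located minimum at ωB97M-V/def2-TZVP//B3LYP-D3(BJ)/def2-SVP in the gas phase. The low-mode treatment gives a barrier of 9.6 kcal/mol in free energy (low modes after Grimme, 1 M) above the reactant at its lowest located minimum at ωB97M-V/def2-TZVP//B3LYP-D3(BJ)/def2-SVP in the gas phase.

B: Is there a second starting point for the count?

A: The path has a reactant end of its own, and from there the calculation has a barrier of 11.8 kcal/mol in electronic energy above the minimum at the reactant end of the path at ωB97M-V/def2-TZVP//B3LYP-D3(BJ)/def2-SVP in the gas phase.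

B: Where does the step lead?

A: The path closes with a -34.1 kcal/mol reaction energy in electronic energy between the minima at the two ends of the path at ωB97M-V/def2-TZVP//B3LYP-D3(BJ)/def2-SVP in the gas phase. The separated species give a -32.6 kcal/mol reaction energy in electronic energy between the separate, relaxed molecules of the two sides at ωB97M-V/def2-TZVP//B3LYP-D3(BJ)/def2-SVP in the gas phase. The geometry method gives a -31.9 kcal/mol reaction energy in electronic energy between the minima at the two ends of the path at B3LYP-D3(BJ)/def2-SVP in the gas phase. The blind forecast of -48.0 kcal/mol for the reaction energy in electronic energy between the separate, relaxed molecules of the two sides at ωB97M-V/def2-TZVP//B3LYP-D3(BJ)/def2-SVP in the gas phase was 15.4 kcal/mol too low.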